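A: Take the step as drawn: `Clc1ccc(/[CH:4]=[CH:5]/[CH2:2][N:1]=[N+:9]=[N-:7])cc1>>Clc1ccc([C@@H:4]([N:7]=[N+:9]=[N-:1])[CH:5]=[CH2:2])cc1`. On the left, a chlorophenyl ring sits on C4, C4 is double-bonded to C5, and C5 is joined to the methylene carbon C2. That methylene carbon carries the azide group through N1, and the nitrogen chain runs on through N9 to the terminal N7.

B: And on the right?

A: C4 still bears the ring and its hydrogen, and now also carries the azide group, attached through N7. That makes C4 a stereocentre. C5 and C2 form a vinyl group, and N1 is now the terminal nitrogen.

B: Which bonds must change to get there?

A: N7-C4 forms and N1-C2 breaks. C2-C5 rises to a double bond, and C5-C4 drops to a single bond.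

B: What do we call this step?

A: As drawn, from left to right, this step is a [3,3]-sigmatropic shift of an allylic azide (Winstein rearrangement).

B: Then the open questions concern its barrier. Is that one number? Which kind of energy do we quote, and from which zero? How far does the value move with the level of theory, and how far with the medium? And where does the step end?

A: We need a convention for those energies. Unless something else is named, an energy here is an electronic energy at ωB97M-V/def2-TZVP on geometries from B3LYP-D3(BJ)/def2-SVP in the gas phase, and a barrier is counted from the reactant at its lowest located minimum.

B: On that convention, how high is the saddle point?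

A: The calculation finds a barrier in electronic energy above the reactant at its lowest located minimum at ωB97M-V/def2-TZVP//B3LYP-D3(BJ)/def2-SVP in the gas phase that comes to 28.1 kcal/mol.

B: Now leave the structures alone and change only the level. What comes out?

A: Keeping the structures of the saddle point and of the minima on both sides as B3LYP-D3(BJ)/def2-SVP gave them, the barrier in electronic energy above the reactant at its lowest located minimum in the gas phase is 25.3 kcal/mol at B3LYP-D3(BJ)/def2-SVP, 28.6 kcal/mol at M06-2X/6-311+G(d,p), 29.2 kcal/mol at PBE0-D3(BJ)/def2-SVP and 28.1 kcal/mol at ωB97M-V/def2-TZVP.

B: Take the level that produced the geometries as the reference. What is the shift for each of the other levels?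

A: For the first of them, in electronic energy in the gas phase, the change from B3LYP-D3(BJ)/def2-SVP to M06-2X/6-311+G(d,p)//B3LYP-D3(BJ)/def2-SVP raises the barrier, counted from the reactant at its lowest located minimum, by 3.3 kcal/mol. Likewise, in electronic energy in the gas phase, the change from B3LYP-D3(BJ)/def2-SVP to PBE0-D3(BJ)/def2-SVP//B3LYP-D3(BJ)/def2-SVP raises the barrier, counted from the reactant at its lowest located minimum, by 3.9 kcal/mol.

B: That leaves the medium. What happens once a continuum surrounds the molecule, with the reference level kept?

A: Take the polar solvent to begin with. Going from the gas phase to a conductor-like polarizable continuum model of acetonitrile at B3LYP-D3(BJ)/def2-SVP, in electronic energy, lowers the barrier, counted from the reactant at its lowest located minimum, by 2.2 kcal/mol. With the second model of that solvent, going from the gas phase to the SMD (solvation model based on density) continuum model of acetonitrile at B3LYP-D3(BJ)/def2-SVP, in electronic energy, lowers the barrier, counted from the reactant at its lowest located minimum, by 2.2 kcal/mol.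

B: And the other solvent?

A: Here again there are two models. Going from the gas phase to a conductor-like polarizable continuum model of toluene at B3LYP-D3(BJ)/def2-SVP, in electronic energy, lowers the barrier, counted from the reactant at its lowest located minimum, by 1.2 kcal/mol. With the second model, going from the gas phase to the SMD (solvation model based on density) continuum model of toluene at B3LYP-D3(BJ)/def2-SVP, in electronic energy, moves the barrier, counted from the reactant at its lowest located minimum, by 0.8 kcal/mol, which counts as about the same.

B: Where does the step lead, once the azide group sits on C4?

A: The step has a reaction energy of 2.6 kcal/mol in electronic energy between the minima at the two ends of the path at ωB97M-V/def2-TZVP//B3LYP-D3(BJ)/def2-SVP in the gas phase. It also has a reaction energy of 4.5 kcal/mol in electronic energy between the minima at the two ends of the path at B3LYP-D3(BJ)/def2-SVP in the gas phase.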